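`Cl[C:8]#[N+:3][O-:9].COC[C:5](C)=[S:4]>>COC[C@@:5]1(C)[O:9][N:3]=[C:8](Cl)[S:4]1` and `C=C[C:8]#[N+:3][O-:9].COC[C:5](C)=[S:4]>>C=C[C:8]1=[N:3][O:9][C@:5](C)(COC)[S:4]1`. Taken from left to right as drawn, the one reaction is a 1,3-dipolar cycloaddition of a nitrile oxide to a thiocarbonyl group and so is the other.

The chloro member carries a chlorine atom on C8 where the vinyl member carries a vinyl group; that is the one change between the two structures. On the left-hand side of each reaction stand two molecules: a nitrile oxide, in which C8 is triply bonded to N3 and N3 bears O9, and a thiocarbonyl compound, in which C5 is doubly bonded to S4 and bears a methyl group and a methoxymethyl group. On the right-hand side stands one molecule, with a ring of five atoms: C5, O9, N3, C8 and S4. The right-hand side has two bonds that the left-hand side lacks: C8-S4 and O9-C5, each a new bond. No bond of the left-hand side is gone. C8-N3 is drawn triple on the left-hand side and double on the right-hand side. S4-C5 drops to a single bond. The formal positive charge on N3 and the formal negative charge on O9 are drawn on the left-hand side alone. The varied group is bonded to C8 on both sides: at the end of the nitrile oxide on the left, and on the ring carbon between S4 and N3 on the right. C8 is itself an atom whose bonds change, and the chlorine atom of the chloro member and the vinyl group of the vinyl member each sit directly on it.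

Reactants and products keep their gas-phase structures, and the solvent model is applied to these in a single-point calculation; what is compared throughout is the electronic reaction energy at B3LYP-D3(BJ)/def2-SVP; a difference of 1.0 kcal/mol or less is too close to call; above that, the lower reaction energy is the more negative or less positive one; for both members the reaction energy is taken between the separate, relaxed molecules of the two sides, right-hand side less left-hand side. In the gas phase the reaction energy of the chloro member is -50.2 kcal/mol and that of the vinyl member -42.1 kcal/mol: a difference of 8.1 kcal/mol, and the chloro member lies lower. Taken in a conductor-like polarizable continuum model of toluene, the reaction energy is -49.0 kcal/mol in the chloro member's case and -41.0 kcal/mol in the vinyl member's: a difference of 8.0 kcal/mol, and the chloro member lies lower. Subtracting the chloro member's reaction energy from the vinyl member's gives the energy of a formal exchange: the vinyl member's reaction forwards, the chloro member's backwards. Putting the conductor-like model of toluene in place of the gas phase shifts the chloro member's reaction energy by +1.2 kcal/mol and the vinyl member's by +1.1 kcal/mol; with its sign, the difference is +8.1 kcal/mol before and +8.0 kcal/mol after the change, 0.1 kcal/mol apart. Within the class (83 counted pairs from 59 reactions), a pair's difference changes by a median of 0.1 kcal/mol, against 1.0 kcal/mol for a reaction energy alone, both as sizes; in eight pairs out of ten the change is 0.5 kcal/mol or less; a lower member can be named in the gas phase in 55 pairs: in the conductor-like model of toluene the same member is lower in 53, the other in none, and the call is too close in 2; this pair was itself counted. If the pair is a new one of this class, take the difference in the conductor-like model of toluene to be its value in the gas phase: within 0.5 kcal/mol of that value eight times out of ten; of the 55 ranked pairs the ranking survives in 53; one reaction energy alone shifts by 1.0 kcal/mol in the median, at least double the 0.1 kcal/mol of a difference; the accuracy of the continuum model is not what these counts test. This pair: a change of 0.1 kcal/mol in the difference, within the 0.5 kcal/mol that covers eight pairs in ten; the ranking is the same both times: the chloro member lies lower in the gas phase and in the conductor-like model of toluene.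

How often such an estimate holds was counted on some computed cases of the class; for further cases it may hold less often.

On the same geometries the more reliable ωB97M-V/def2-TZVP gives gas-phase reaction energies of -57.7 kcal/mol for the chloro member and -49.6 kcal/mol for the vinyl member.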